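What happens to each reacting atom in the reaction below, and what barrier does the step have? Read off the drawn structures, the groups on the reacting atoms are an ethyl group, a methyl group and a primary amide group: `CC/[CH:5]=[N+:3](/C)[O-:2].NC(=O)[CH:8]=[CH2:1]>>CC[C@H:5]1[N:3](C)[O:2][C@@H:8](C(N)=O)[CH2:1]1`. As drawn, from left to right, this step is a 1,3-dipolar cycloaddition of a nitrone to an alkene. The nitrone `CC/[CH:5]=[N+:3](/C)[O-:2]` has C5 joined to N3 by a double bond. C5 carries the ethyl group and one hydrogen. N3 carries the methyl group and a formal positive charge, and it is also bonded to O2, which carries a formal negative charge. The alkene `NC(=O)[CH:8]=[CH2:1]` has a double bond between C1 and C8. C1 is a methylene end with two hydrogens and no other substituent. C8 carries one hydrogen and the primary amide group, attached through its carbonyl carbon; the carbonyl oxygen and the amide nitrogen are unlabelled, and no bond to them changes. Two bonds form in this step. C5-C1 joins the nitrone carbon to the methylene end of the alkene, and O2-C8 joins the nitrone oxygen to the carbon that carries the amide group. C5-N3 drops to a single bond, and C1-C8 drops to a single bond. The transition state of the step is exo, with the amide carbonyl group s-cis to the reacting C1-C8 double bond. The product `CC[C@@H:5]1[CH2:1][C@H:8](C(N)=O)[O:2][N:3]1C` is an uncharged five-membered ring, closed by the two new bonds, with the ring nitrogen and ring oxygen adjacent; the ethyl group on C5 and the amide group on C8 stand on two ring carbons, each drawn with a defined configuration. Geometries from B3LYP-D3(BJ)/def2-SVP; on them electronic energies in the gas phase, barriers from the separated molecules. This step's barrier reads 9.5 kcal/mol at M06-2X/def2-TZVP and 8.5 kcal/mol at ωB97M-V/def2-TZVP, a move by -1.0 kcal/mol. Over 299 steps of the class, computed alike, that change has a median of -0.7 kcal/mol; its middle eight tenths run from -1.3 kcal/mol to -0.2 kcal/mol: this step lies inside that span. What to allow for on a next step of this class computed alike: 0.6 kcal/mol around the barrier at M06-2X/def2-TZVP with the class's median added, as in eight of ten or more of these steps. For this step the sum is 8.8 kcal/mol and the barrier at ωB97M-V/def2-TZVP 8.5 kcal/mol: 0.3 kcal/mol apart, within the allowance; taken as it is, the barrier at M06-2X/def2-TZVP misses that at ωB97M-V/def2-TZVP by 1.0 kcal/mol; this step is itself among the 299 steps counted.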